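In the six-membered ring of `c1ccc(-[c:2]2nc[cH:5][n:4][n:7]2)cc1`, C2 carries the phenyl group and stands between N7 and an unlabelled ring nitrogen. C5 carries a hydrogen and is bound to N4, and N4 is bound to N7. In `C[C:9]#[C:6]Br`, C9 bears a methyl group and C6 bears a bromine.

What changes between the two sides? The step as drawn is `c1ccc(-[c:2]2nc[cH:5][n:4][n:7]2)cc1.C[C:9]#[C:6]Br>>C[c:9]1[c:2](-c2ccccc2)nc[cH:5][c:6]1Br.[N:4]#[N:7]`. C2-C9 and C5-C6 form, and C2-N7 and N4-C5 break. N4 and N7 leave as dinitrogen, and the remaining ring atoms join C9 and C6 in a new six-membered ring.

The step drawn here, read from left to right, is a Diels-Alder reaction of a triazine or pyridazine with an alkyne in which dinitrogen leaves in the same kinetic step.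

From the saddle point the path followed at this level leads down to the aromatic ring and N2 and passes the bicyclic adduct's geometry without stopping at a minimum.

How high should the climb be, and where should the step end? The forecaster reasoned that three ring nitrogens would pull the lowest empty orbital of the ring down. It judged that an alkyne would be a poorer partner than an alkene, with a cost for bending at the saddle point. It expected that bending to raise the barrier, and it expected the pull of the ring and the dinitrogen loss in the same step to lower it. The forecaster reasoned that the step would gain from the new pyridine ring and from free dinitrogen, and it expected a strongly downhill reaction.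

What does the climb come to? Barriers are counted from the separated molecules; unless something else is named they are given in electronic energy, in the gas phase, at ωB97M-V/def2-TZVP//B3LYP-D3(BJ)/def2-SVP. The saddle point stands at a barrier in electronic energy above the separated molecules at ωB97M-V/def2-TZVP//B3LYP-D3(BJ)/def2-SVP in the gas phase that comes to 24.4 kcal/mol. As for the height of this climb, the blind forecast of 27.0 kcal/mol for the barrier in electronic energy above the separated molecules at ωB97M-V/def2-TZVP//B3LYP-D3(BJ)/def2-SVP in the gas phase came out 2.6 kcal/mol too high.

From where else can the count begin? Two partners can also start from the complex that they form. The same saddle point then has a barrier in electronic energy above the complex of the two partners at ωB97M-V/def2-TZVP//B3LYP-D3(BJ)/def2-SVP in the gas phase that comes to 30.5 kcal/mol. The two zeros can be compared at the level of the geometries too. Counted from the complex of the two partners the barrier in electronic energy at B3LYP-D3(BJ)/def2-SVP in the gas phase is 7.9 kcal/mol higher than counted from the separated molecules. Keep basis-set superposition in mind: with a double-zeta basis, partners that sit close use each other's basis functions, so the complex and the saddle point both come out a few kcal/mol too low relative to the separated molecules.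

What do other levels make of the same geometries? The barrier in electronic energy above the separated molecules in the gas phase, always with the saddle point and the minima on both sides as optimised at B3LYP-D3(BJ)/def2-SVP, comes to 19.8 kcal/mol at B3LYP-D3(BJ)/def2-SVP, 30.1 kcal/mol at B3LYP/6-31G(d), 18.3 kcal/mol at B3LYP-D3(BJ)/6-31G(d) and 24.4 kcal/mol at ωB97M-V/def2-TZVP. Against the level of the geometries, going from B3LYP-D3(BJ)/def2-SVP to B3LYP/6-31G(d)//B3LYP-D3(BJ)/def2-SVP, in electronic energy in the gas phase, raises the barrier, counted from the separated molecules, by 10.3 kcal/mol. In the same comparison, going from B3LYP-D3(BJ)/def2-SVP to B3LYP-D3(BJ)/6-31G(d)//B3LYP-D3(BJ)/def2-SVP, in electronic energy in the gas phase, lowers the barrier, counted from the separated molecules, by 1.5 kcal/mol.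

What does a continuum solvent do to the climb? For the first solvent, going from the gas phase to a conductor-like polarizable continuum model of acetonitrile at B3LYP-D3(BJ)/def2-SVP, in electronic energy, raises the barrier, counted from the separated molecules, by 1.3 kcal/mol. With the second model of that solvent, going from the gas phase to the SMD (solvation model based on density) continuum model of acetonitrile at B3LYP-D3(BJ)/def2-SVP, in electronic energy, raises the barrier, counted from the separated molecules, by 2.4 kcal/mol. For the other solvent, going from the gas phase to a conductor-like polarizable continuum model of toluene at B3LYP-D3(BJ)/def2-SVP, in electronic energy, moves the barrier, counted from the separated molecules, by 0.7 kcal/mol, which counts as about the same. With its second model, going from the gas phase to the SMD (solvation model based on density) continuum model of toluene at B3LYP-D3(BJ)/def2-SVP, in electronic energy, raises the barrier, counted from the separated molecules, by 2.6 kcal/mol.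

Where does the step lead? The step has a reaction energy of -101.1 kcal/mol in electronic energy between the separate, relaxed molecules of the two sides at ωB97M-V/def2-TZVP//B3LYP-D3(BJ)/def2-SVP in the gas phase. The blind forecast of -78.0 kcal/mol for the reaction energy in electronic energy between the separate, relaxed molecules of the two sides at ωB97M-V/def2-TZVP//B3LYP-D3(BJ)/def2-SVP in the gas phase came out 23.1 kcal/mol too high. The path has a reaction energy of -97.5 kcal/mol in electronic energy between the minima at the two ends of the path at ωB97M-V/def2-TZVP//B3LYP-D3(BJ)/def2-SVP in the gas phase. The calculation adds a reaction energy of -92.2 kcal/mol in electronic energy between the minima at the two ends of the path at B3LYP-D3(BJ)/def2-SVP in the gas phase.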